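The drawing, for later me: `[n:1]1[n:10][c:7]([n:6][n:2][c:5]1C)-c1ccc(C(N[C@H]2[C@@H](CN[C@@H]([C@H]2O)NC(=O)C)C(=O)O)=O)cc1.[CH:3]1CC[CH:4]=1>>[C@H]1([C@@H](O)[C@@H](NC(c2ccc(cc2)[C@@:7]23[N:10]=[N:1][C@:5]([C@@H:3]4[C@H:4]3CC4)([N:2]=[N:6]2)C)=O)[C@H](C(O)=O)CN1)NC(C)=O`. The labelled end of the substrate is a six-membered ring with four nitrogens and two carbons. C5 bears a methyl group. C7 bears a benzene ring, and the position para to C7 on that benzene ring carries the amide that links to the rest of the substrate. The cyclobutene is a four-membered ring, and its double bond is C3-C4. Reading across the arrow, C7-C4 forms and C5-C3 forms. C4-C3 turns into a single bond. In the product N10-N1 and N2-N6 are drawn as double bonds, while C7-N10, C7-N6, N1-C5 and C5-N2 are drawn as single bonds. Read left to right, the step is a cycloaddition of an alkene to a tetrazine, as far as the bicycle that still holds nitrogen.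

Now the forecast, made blind. The forecaster saw the structures, the changing bonds, the method and the questions, but no number. The forecaster reasoned that the electron-poor ring would accept electrons from the alkene into a low empty orbital. It reasoned that the pinched double bond of the cyclobutene should need less distortion than an ordinary cis alkene. The forecaster judged that alkene to be far less activated than a cyclopropene or a trans-cyclooctene. The forecaster thought that the methyl group would slightly deactivate the ring. It also thought that the aryl group would lose part of its conjugation with the ring, and that the para amide would help a little. The forecaster argued that stacking and polar contacts between the partners should raise the apparent barrier. Balancing these effects should give one value for the barrier, the forecaster concluded.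

For the geometry, both forming bonds were expected to be long at the transition state. The forecaster reasoned that C7 should be the more electrophilic carbon, and that the methyl group should soften C5. The forecaster expected C7-C4 to be slightly shorter than C5-C3, and only by a small margin since the alkene should be nearly symmetric.

Now the calculation. Convention for these notes: the scale is gas-phase electronic energy, from the partners' complex. The origin of structures and energies is OrbMol v2 (a neural network potential). The potential mimics ωB97M-V/def2-TZVPD. A small network trained on similar steps at the potential's target DFT level corrected geometries and energies alike.

The step comes out with an activation barrier of 14.9 kcal/mol. The blind guess of 16.0 kcal/mol for the barrier proved 1.1 kcal/mol too high. Overall this step has a -23.1 kcal/mol reaction energy, from the first minimum to the last. A single arrangement and conformer of the partners was followed, and a lower one may exist.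

Next, the bonds in the picture at the transition state. Bond orders (Wiberg) and charges are from GFN2-xTB. The two forming bonds show a bond order of 0.28 for C7-C4 at the transition state and a bond order of 0.32 for C5-C3. The alkene bond of the cyclobutene shows a bond order of 1.51 for C4-C3. Around C7 the ring has a bond order of 1.22 for C7-N10 and a bond order of 1.23 for C7-N6. Around C5 it has a bond order of 1.22 for N1-C5 and a bond order of 1.23 for C5-N2. The nitrogen pairs show a bond order of 1.55 for N10-N1 and a bond order of 1.54 for N2-N6.

Distances now. The product has C7-C4 measuring 1.55 Å at the product end of the path and a C5-C3 distance of 1.54 Å at the end of the path. The saddle point has C7-C4 at 2.17 Å. The forecast of 2.19 Å for C7-C4 was 0.02 Å too long. The other forming bond shows a C5-C3 length of 2.11 Å at the saddle point. The guess of 2.24 Å for C5-C3 was 0.13 Å too long. The guess that C7-C4 would be the shorter forming bond did not hold.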